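`C[C@@H:1]1[CH:7]=[C:3](c2ccccc2Cl)[CH2:4][C:9](=O)[O:6]1`

Note to self: read the substituents off first. C1 carries a methyl group and a hydrogen, and it is bonded to the ring oxygen O6 and to C7. C3 carries the chlorophenyl group and is double-bonded to C7. C4 is a methylene between C3 and the carbonyl carbon C9. C9 is bonded to O6. The ring has six atoms.

The reaction as drawn: `C[C@@H:1]1[CH:7]=[C:3](c2ccccc2Cl)[CH2:4][C:9](=O)[O:6]1>>C/[CH:1]=[CH:7]\[C:3](c1ccccc1Cl)=[CH2:4].O=[C:9]=[O:6]`. As drawn, from left to right, this step is a retro-hetero-Diels-Alder loss of carbon dioxide from a 3,6-dihydro-2-pyranone to a diene.

Two bonds break, C4-C9 and C1-O6. C3-C7 drops to a single bond, C4-C3 rises to a double bond, C7-C1 rises to a double bond, and O6-C9 rises to a double bond in the carbon dioxide. For the numbers further down: bond orders are Wiberg bond orders in the IAO basis.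

The forecaster pictured a single cyclic transition state with no intermediate, and it concluded that the path should run in one stage. Stretching C1-O6 should build positive character on C1, which the methyl group and the contact with C7 and C3 could stabilize. Negative character on O6 was expected to spread into the carboxylate-like fragment. C4-C9 was thought to be a plain carbon-carbon bond that would get no help until C3 began to send density toward C9, but that has the flow backwards: an electron-poor C3 would draw density from the C4-C9 bond. The forecaster concluded that C1-O6 would change before C4-C9. The forecaster reasoned that only the loss of carbon dioxide and the conjugated diene would drive the step, and it judged the barrier from that. The forecaster judged that the fragments would still be unseparated at the saddle, and it concluded that the transition state should be central.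

Now the path. Unless something else is named, an energy here is an electronic energy at B3LYP-D3(BJ)/def2-SVP in the gas phase, and a barrier is counted from the minimum at the reactant end of the path. Watch C4-C9 and C1-O6: 3% into the stretch of the path in which the bonds change, the electronic energy at B3LYP-D3(BJ)/def2-SVP in the gas phase stands at 13.5 kcal/mol above the minimum at the reactant end of the path; C4-C9 is 1.52 Å long (bond order 0.94), C1-O6 is 1.62 Å long (0.82).

Where does the transition state lie? The transition state lies at 54% of the stretch of the path in which the bonds change. Position on the path: the blind forecast that the transition state would be central holds: judged by how far the bond changes have come, the transition state is central.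

How high is that saddle? The calculation finds a barrier in electronic energy above the minimum at the reactant end of the path at B3LYP-D3(BJ)/def2-SVP in the gas phase that comes to 39.7 kcal/mol. Right beside it stands a barrier in electronic energy above the minimum at the reactant end of the path at ωB97M-V/def2-TZVP//B3LYP-D3(BJ)/def2-SVP in the gas phase that comes to 46.7 kcal/mol. The blind forecast of 34.0 kcal/mol for the barrier in electronic energy above the minimum at the reactant end of the path at B3LYP-D3(BJ)/def2-SVP in the gas phase came out 5.7 kcal/mol too low.

Do the bonds change together or one after the other? C1-O6 reaches half of its change at 37% of the stretch of the path in which the bonds change, and C4-C9 reaches half of its change at 66% of that stretch. The blind forecast that C1-O6 would change before C4-C9 along the path holds: along the path C1-O6 changes before C4-C9. The overall shape: the forecast that the path would run in one stage holds: along the path the bonds change in one stage.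

Now C4-C9 and C1-O6 once more: 100% into the stretch of the path in which the bonds change, the electronic energy at B3LYP-D3(BJ)/def2-SVP in the gas phase stands at 17.9 kcal/mol above the minimum at the reactant end of the path; C4-C9 is 2.34 Å long (bond order 0.09), C1-O6 is 2.62 Å long (0.01).

At 100% of that stretch the path is not yet at its end: the energy there lies 16.4 kcal/mol above the minimum at the product end of the path. The calculation gives a reaction energy of 1.5 kcal/mol in electronic energy between the minima at the two ends of the path at B3LYP-D3(BJ)/def2-SVP in the gas phase.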